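`CO[C@@H:4]1[C:5](=O)[CH:7]=[C:9]1O[Si](C)(C)C>>CO/[CH:4]=[C:9](/O[Si](C)(C)C)[CH:7]=[C:5]=O`

`CO[C@@H:4]1[C:5](=O)[CH:7]=[C:9]1c1ccccc1F>>CO/[CH:4]=[C:9](/c1ccccc1F)[CH:7]=[C:5]=O`

Taken from left to right as drawn, the one reaction is an electrocyclic ring opening of a cyclobutenone to a vinylketene and so is the other.

The single change between the two structures is the group on C9: a trimethylsiloxy group, bound through its oxygen, in the trimethylsiloxy member, and a 2-fluorophenyl group, bound through a ring carbon, in the 2-fluorophenyl member. Each left-hand side is one molecule with a four-membered carbon ring. The ring atoms are C4, which bears a methoxy group and a hydrogen, the carbonyl carbon C5, C7 with its hydrogen, and C9, and a double bond joins C7 to C9. Each right-hand side is one open-chain molecule, a vinylketene with the carbon chain C4, C9, C7, C5 and the oxygen of C5 at its end. In both members C5-C4 breaks, and the ring is gone. C9-C4 rises to a double bond. C5-C7 rises to a double bond, which gives the ketene unit at C5. C7-C9 drops to a single bond. The changed group stands on C9 on both sides, directly on an atom whose bonds change: on the left-hand side on an atom of the C7-C9 double bond, on the right-hand side on an atom of the C9-C4 double bond.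

For both members the reaction energy is taken between the reactant and the product, each at its lowest located minimum, right-hand side less left-hand side; which member has the lower, that is the more negative, reaction energy is said only for differences above 1.0 kcal/mol; at neither level is a structure relaxed again: reactants and products stand as optimised at B3LYP-D3(BJ)/def2-SVP; neither the kind of energy nor the medium changes: each number is an electronic reaction energy in the gas phase. The trimethylsiloxy member has a reaction energy of 3.8 kcal/mol at B3LYP/def2-SVP, the 2-fluorophenyl member one of -2.9 kcal/mol; the 2-fluorophenyl member's reaction energy is the lower of the two, by 6.7 kcal/mol. At B3LYP-D3(BJ)/def2-SVP the trimethylsiloxy member shows a reaction energy of 3.7 kcal/mol, the 2-fluorophenyl member one of -2.1 kcal/mol; the two differ by 5.8 kcal/mol, with the 2-fluorophenyl member the lower. The 2-fluorophenyl member's reaction energy less the trimethylsiloxy member's equals the energy of an exchange on paper, in which the 2-fluorophenyl member's reaction runs forwards and the trimethylsiloxy member's backwards. The shifts from B3LYP/def2-SVP to B3LYP-D3(BJ)/def2-SVP are -0.1 kcal/mol (the trimethylsiloxy member) and +0.8 kcal/mol (the 2-fluorophenyl member); the difference was -6.7 kcal/mol and becomes -5.8 kcal/mol: a change of 0.9 kcal/mol. For this class the count runs over 350 pairs, which draw on 307 reactions: a reaction energy shifts by 0.6 kcal/mol in the median, a difference by 0.4 kcal/mol (sizes only); eight in ten differences change by 0.8 kcal/mol at most; for the 253 pairs that can be ranked at B3LYP/def2-SVP, the ranking at B3LYP-D3(BJ)/def2-SVP is the same in 238, reversed in none and too close to call in 15; this pair is part of that count. If a further pair from the class is to be judged, take the difference as it stands at B3LYP/def2-SVP and use that value at B3LYP-D3(BJ)/def2-SVP: eight pairs out of ten stay within 0.8 kcal/mol; the ranking is kept in 238 of 253 ranked pairs; for a single reaction energy the median shift is 0.6 kcal/mol, above the difference's 0.4 kcal/mol yet under two times that; agreement between the two settings is counted; the accuracy of either level is a separate matter. For this pair the rule is off by 0.9 kcal/mol, a miss outside the 0.8 kcal/mol that covers eight pairs in ten; at B3LYP/def2-SVP as at B3LYP-D3(BJ)/def2-SVP, the lower reaction energy belongs to the 2-fluorophenyl member.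

How often such an estimate holds was counted on some computed cases of the class; for further cases it may hold less often.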